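`N#CC[N:1]=[N+:3]=[N-:6].C[C:9](CO)=[CH2:4]`

Five atoms make up the ring in which the bonds change: N1, N3 and N6 of the azide, and C4 and C9 of the alkene. The whole reaction is drawn as `N#CC[N:1]=[N+:3]=[N-:6].C[C:9](CO)=[CH2:4]>>C[C@@:9]1(CO)[N:6]=[N:3][N:1](CC#N)[CH2:4]1`.

The azide is azidoacetonitrile, `N#CC[N:1]=[N+:3]=[N-:6]`. Its three nitrogens form an unbranched chain. N1 carries the cyanomethyl group, N3 bears a formal positive charge, and N6 sits at the end of the chain with a formal negative charge and no substituent. A methylene carbon stands between N1 and the cyano group. The alkene is methallyl alcohol, `C[C:9](CO)=[CH2:4]`. C4 is a methylene end with two hydrogens, and C9 carries a methyl group and a hydroxymethyl group. The hydroxyl group is attached to the carbon next to C9.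

In this step, N1-C4 forms between the substituted azide nitrogen and the methylene end, and N6-C9 forms between the terminal nitrogen and the disubstituted alkene carbon. N1-N3 drops to a single bond, and C4-C9 drops to a single bond.

The product is `C[C@@:9]1(CO)[N:6]=[N:3][N:1](CC#N)[CH2:4]1`, a triazoline. Its ring runs from N1 through N3, N6, C9 and C4 back to N1, and it has three nitrogens and two carbons. N3 and N6 are joined by a double bond as drawn, and the formal charges are gone. The cyanomethyl group stays on N1, which is now bonded to N3 and C4. C4 is a ring methylene between N1 and C9. C9 keeps its methyl and hydroxymethyl groups outside the ring and is bonded to N6 and C4. With these four different substituents, C9 is a stereocentre, and the product is drawn with one configuration there.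

This reaction's class has a card, which rests on 46 reactions of our own computing; each is, as drawn, a 1,3-dipolar cycloaddition of an azide to an alkene, and has a path that joins its two ends; all of them are computed here along the path that bonds the substituted carbon of the alkene to the terminal nitrogen of the azide, and pair an azide with a 1,1-disubstituted alkene. The level is ωB97M-V/def2-TZVP//B3LYP-D3(BJ)/def2-SVP in the gas phase, the energies are electronic, and a barrier counts from the separated molecules. On the card the middle eight tenths of the barriers run from 15.7 kcal/mol to 22.0 kcal/mol, around a median of 19.2 kcal/mol. As an estimate for a member left out, the median of the others has a mean absolute error of 2.5 kcal/mol; for 33% of the members it lies within two kcal/mol. Left out in its turn, this reaction is given 19.2 kcal/mol. The barrier from the calculation itself is 18.4 kcal/mol. That lies inside the span of the card's middle eight tenths. At 0.8 kcal/mol too high, the estimate's miss is smaller than the card's mean error of 2.5 kcal/mol. At the saddle point, for N1-C4 the card's middle eight tenths run from 2.02 Å to 2.18 Å, the card's estimate is 2.12 Å, the calculated length 2.18 Å; for N6-C9 the card's middle eight tenths run from 2.14 Å to 2.28 Å, the card's estimate is 2.18 Å, the calculated length 2.22 Å. Judged by how far the bond changes have come, the transition state is early.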